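Start with what you can read straight off the drawing, the groups on the reacting atoms: `O=C(C(F)(F)F)[C@H:1]1[CH:9]=[CH:8][CH2:3]1>>O=C(C(F)(F)F)/[CH:1]=[CH:9]/[CH:8]=[CH2:3]`. As drawn, from left to right, this step is an electrocyclic ring opening of a cyclobutene.

What are you looking at on the left? The molecule has a ring of four carbons, C1, C9, C8 and C3, with one double bond in the ring, between C9 and C8. Which carbon carries the substituent? C1 does. It bears one hydrogen and, outside the ring, a ketone carbonyl group, and C1 is a stereocentre as drawn. The other side of that carbonyl carbon bears a trifluoromethyl group, which is bonded to no ring atom. C3 is a methylene carbon with two hydrogens and no other substituent. C9 and C8 each bear one hydrogen. In the ring, C1 has C9 on one side and C3 on the other.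

Which bonds change? C1-C3, the ring bond between the substituted carbon and the methylene carbon, breaks, and the ring is gone. C1-C9 rises to a double bond. C8-C3 rises to a double bond. C9-C8 drops to a single bond. No bond of the carbonyl group or of the trifluoromethyl group stands among those that change.

What do you have on the right? An open-chain ketone with two new double bonds, C1-C9 and C8-C3. C1 now bears the carbonyl group and one hydrogen, and it is a stereocentre no longer. C3 is the methylene end of the chain. The C1-C9 double bond is drawn trans, with the carbonyl group and C8 on opposite sides.

Electronic energies in the gas phase, barriers from the reactant at its lowest located minimum; both levels on geometries from B3LYP-D3(BJ)/def2-SVP. This step's barrier is 30.2 kcal/mol at B3LYP-D3(BJ)/def2-SVP and 33.8 kcal/mol at ωB97M-V/def2-TZVP: it moves by +3.6 kcal/mol. Eight of ten of the 208 steps of its class computed alike show a move between +1.7 kcal/mol and +4.7 kcal/mol, with a median of +3.4 kcal/mol: this step lies inside that span. What to allow for on a next step of this class computed alike: 1.7 kcal/mol around the barrier at B3LYP-D3(BJ)/def2-SVP with the class's median added, as in eight of ten or more of these steps. Tried on this step: 33.6 kcal/mol expected, 33.8 kcal/mol found at ωB97M-V/def2-TZVP: off by 0.2 kcal/mol, inside the allowance.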